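`FC(F)(F)[C:5]1=[CH:4][C@@H:6](C2CC2)[O:1]1`

What does exchanging the cyclopropyl group on C6 for a 4-methoxyphenyl group do to the opening of this ring? Both reactants share a four-membered ring of one oxygen and three carbons, with a trifluoromethyl group on one carbon of the ring double bond. The cyclopropyl member is drawn `FC(F)(F)[C:5]1=[CH:4][C@@H:6](C2CC2)[O:1]1>>FC(F)(F)[C:5](/[CH:4]=[CH:6]/C1CC1)=[O:1]`, and the 4-methoxyphenyl member is drawn `COc1ccc([C@@H:6]2[CH:4]=[C:5](C(F)(F)F)[O:1]2)cc1>>COc1ccc(/[CH:6]=[CH:4]/[C:5](C(F)(F)F)=[O:1])cc1`. In each drawing the ring holds O1, C5, C4 and C6, with the trifluoromethyl group on C5 and the double bond between C5 and C4. O1-C6 breaks in each reaction. O1-C5 rises to a double bond, C4-C6 rises to a double bond, and C5-C4 drops to a single bond. Each product is an open-chain ketone. The varied group stands on C6, an atom that loses its bond to O1, and it ends on the new carbon-carbon double bond. The rest of the molecule is common to both reactions.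

Three questions are open. How high is the barrier with each group? What does the breaking bond look like at each transition state? Where does each step end?

Read every energy as electronic energy at ωB97M-V/def2-TZVP on geometries from B3LYP-D3(BJ)/def2-SVP in the gas phase unless the sentence names something else, and every barrier as measured from the reactant at its lowest located minimum. For the barrier of the ring opening, going from the cyclopropyl member to the 4-methoxyphenyl member lowers the barrier in electronic energy above the reactant at its lowest located minimum at ωB97M-V/def2-TZVP//B3LYP-D3(BJ)/def2-SVP in the gas phase by 3.6 kcal/mol, from 20.4 kcal/mol to 16.8 kcal/mol.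

Now the transition states, and with them the bond that has the varied group at one end, O1-C6. The bond orders are of Wiberg's kind, in the IAO basis, at B3LYP-D3(BJ)/def2-SVP. For this breaking bond, the two members are about the same in the O1-C6 distance and the share of its change in bond order that O1-C6 has made, all at the transition state. Along the path, the transition state is central in both members.

The step ends at the ketone in each member, with C6 now part of the open chain. Here the reaction energy in electronic energy between the reactant and the product, each at its lowest located minimum at ωB97M-V/def2-TZVP//B3LYP-D3(BJ)/def2-SVP in the gas phase for the cyclopropyl member, -26.4 kcal/mol, is higher than that for the 4-methoxyphenyl member, -28.3 kcal/mol.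

For the method behind the geometries, the barrier in electronic energy above the reactant at its lowest located minimum at B3LYP-D3(BJ)/def2-SVP in the gas phase for the 4-methoxyphenyl member, 12.4 kcal/mol, is lower than that for the cyclopropyl member, 17.5 kcal/mol.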